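`O=C1CC[N+:4](=[CH2:8])[N-:3]1.Fc1ccc([C:7]#[CH:6])cc1>>O=C1CC[N:4]2[CH2:8][CH:6]=[C:7](c3ccc(F)cc3)[N:3]12`

`O=C1CC[N+:4](=[CH2:8])[N-:3]1.CC(C)(C)[C:7]#[CH:6]>>CC(C)(C)[C:7]1=[CH:6][CH2:8][N:4]2CCC(=O)[N:3]21`

Read from left to right, both reactions drawn here are of one class: each is a 1,3-dipolar cycloaddition of an azomethine imine to an alkyne.

Only the group on C7 is swapped: a 4-fluorophenyl ring in the 4-fluorophenyl member, a tert-butyl group in the tert-butyl member. The azomethine imine is the same molecule in both: a five-membered ring of two adjacent nitrogens, two methylene carbons and a carbonyl carbon. C8 is a methylene carbon outside that ring, double-bonded to N4, which carries the formal plus charge. N3 is the ring neighbour of N4, carries the formal minus charge and is bonded to the carbonyl carbon. The other molecule is a terminal alkyne in both members: C6 carries the hydrogen, C7 carries the group, and a triple bond joins them.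

Two bonds form, C8-C6 and N3-C7, and nothing breaks outright as drawn. C8-N4 drops to a single bond. C6-C7, triple in the alkyne, is a double bond in the product. N3 and N4 carry no formal charge in the product.

The changed group sits directly on an atom that gains a bond, C7. In the 4-fluorophenyl member a ring carbon is bonded to C7, with fluorine at the para position, away from the reacting atoms. In the tert-butyl member C7 is bonded to a quaternary carbon bearing three methyl groups.

Each product is a bicycle of two five-membered rings sharing the nitrogen-nitrogen bond. The new ring runs through N4, C8, C6, C7 and N3.

The energies in both media rest on the geometries optimised in the gas phase; every barrier below is an electronic energy at B3LYP-D3(BJ)/def2-SVP; two barriers that lie 1.0 kcal/mol or less apart count as too close to call; the zero of both barriers is the separated molecules.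

For the 4-fluorophenyl member the barrier in the gas phase is 3.2 kcal/mol, for the tert-butyl member it is 3.8 kcal/mol, a gap of 0.6 kcal/mol: too close to call.

In a conductor-like polarizable continuum model of acetonitrile one finds a barrier of 7.8 kcal/mol for the 4-fluorophenyl member and of 9.0 kcal/mol for the tert-butyl member, a gap of 1.2 kcal/mol with the 4-fluorophenyl member as the lower.

Set against the gas phase, the conductor-like model of acetonitrile moves the 4-fluorophenyl member's barrier by +4.6 kcal/mol and the tert-butyl member's by +5.2 kcal/mol: the gap (the tert-butyl member's barrier less the 4-fluorophenyl member's) goes from +0.6 kcal/mol to +1.2 kcal/mol and so moves by 0.6 kcal/mol.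

Over 150 counted pairs, made of 171 reactions of this class, barriers move by 3.3 kcal/mol in the median, gaps by 0.6 kcal/mol, each taken without its sign; in eight of ten pairs the gap moves by 1.2 kcal/mol at most; where the gap is called in the gas phase, in 104 pairs, the order holds in the conductor-like model of acetonitrile in 83, turns in none and is too close to call in 21; this pair is one of those counted.

As for a further pair of this class, what the gap is in the gas phase serves as the estimate in the conductor-like model of acetonitrile, and eight of ten stay within 1.2 kcal/mol of that; the barriers themselves move at least twice as far: 3.3 kcal/mol in the median against 0.6 kcal/mol; the 1.2 kcal/mol comes from the spread of the gaps' moves and says nothing of the error of the continuum model.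

Worked on this pair: a move of 0.6 kcal/mol, within the allowance of 1.2 kcal/mol; too close to call in the gas phase, the pair's order is called in the conductor-like model of acetonitrile: the 4-fluorophenyl member has the lower barrier.

How often such an estimate holds was counted on some computed cases of the class; for further cases it may hold less often.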